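Start with what sits on the reacting atoms, the way you would read it off the board: `[CH2:7]=[O+:2][O-:5].Brc1ccc([CH:6]=[CH2:3])cc1>>Brc1ccc([C@H:6]2[CH2:7][O:2][O:5][CH2:3]2)cc1`, and beside it `[CH2:7]=[O+:2][O-:5].CC(C)(C)[CH:6]=[CH2:3]>>CC(C)(C)[C@@H:6]1[CH2:7][O:2][O:5][CH2:3]1`. You have one three-atom partner, `[CH2:7]=[O+:2][O-:5]`, the same in both reactions, with C7 at one end, O5 at the other and O2 in the middle. The alkene brings C6 and C3. C3 is a bare methylene end, and C6 holds the group you are changing: 4-bromophenyl in one member, tert-butyl in the other. Where does the change sit, then? Right on an atom that gains a bond. C7-C6 and O5-C3 are the two new bonds, while C7-O2 and C6-C3 each drop to a single bond. The product `Brc1ccc(C2COOC2)cc1` holds a five-membered ring.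

What would you predict from these drawings alone? The forecaster reasoned that the occupied orbital of the dipole would interact with the empty orbital of the alkene. The forecaster argued that an aryl ring conjugated with the double bond would lower that empty orbital. The ring should also stabilise any charge or radical character developing at C6. A tert-butyl group would raise the same orbital and would get in the way of the incoming carbon end of the dipole. Both effects would act on the same atom. The forecaster expected the 4-bromophenyl member to have the lower barrier, and expected a clear gap between the two.

Barriers are counted from the separated molecules; unless something else is named they are given in electronic energy, in the gas phase, at ωB97M-V/def2-TZVP//B3LYP-D3(BJ)/def2-SVP. On the order of the pair, the blind forecast that the 4-bromophenyl member would have the lower barrier holds: the barrier in electronic energy above the separated molecules at ωB97M-V/def2-TZVP//B3LYP-D3(BJ)/def2-SVP in the gas phase for the tert-butyl member, -0.2 kcal/mol, is higher than that for the 4-bromophenyl member, -3.8 kcal/mol. And the size of the effect? The calculation has it that the barrier in electronic energy above the separated molecules at ωB97M-V/def2-TZVP//B3LYP-D3(BJ)/def2-SVP in the gas phase of the 4-bromophenyl member lies 3.6 kcal/mol below that of the tert-butyl member. The blind forecast of 3.5 kcal/mol for the gap by which the 4-bromophenyl member would lie below the other, both barriers taken in electronic energy above the separated molecules at ωB97M-V/def2-TZVP//B3LYP-D3(BJ)/def2-SVP in the gas phase, came out 0.1 kcal/mol too small, which counts as a hit.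

Now go to the transition states, both of exo shape. Take C7-C6, the bond that ends on the atom carrying the changed group. Here C7-C6 at the transition state of the 4-bromophenyl member, 2.51 Å, is longer than that bond at the transition state of the tert-butyl member, 2.45 Å. Now the other new bond, out at C3. There O5-C3 at the transition state of the 4-bromophenyl member, 2.29 Å, is shorter than that bond at the transition state of the tert-butyl member, 2.38 Å.

You need one definition at this point: by bond order is meant the Wiberg bond order in the IAO basis, at B3LYP-D3(BJ)/def2-SVP. With that in hand, how far has each bond come? O5-C3 and C7-C6 are about equally far along at the transition state of the 4-bromophenyl member, and at the transition state of the tert-butyl member, C7-C6 and O5-C3 are about equally far along. And where do the two saddle points sit on the path? The transition state is early in both members. Set side by side, the two members are about the same in the mean share of their change in bond order that the two forming bonds have made and the synchronicity, all at the transition state.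

What about the end of the step, the finished ring? In the calculation, the reaction energy in electronic energy between the separate, relaxed molecules of the two sides at ωB97M-V/def2-TZVP//B3LYP-D3(BJ)/def2-SVP in the gas phase for the 4-bromophenyl member, -68.9 kcal/mol, is higher than that for the tert-butyl member, -70.0 kcal/mol.

Does the O5-C3 distance at the transition state go along with the barrier in this pair?

In this pair the lower barrier in electronic energy above the separated molecules at ωB97M-V/def2-TZVP//B3LYP-D3(BJ)/def2-SVP in the gas phase goes with the shorter O5-C3 distance at the transition state.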